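Bonds to make in `CCC[C:10](=[C:9]=[O:2])[C:6](C)=[O:4].C[C:1](C(F)(F)F)=[O:5]>>CCC[C:10]1=[C:6](C)[O:4][C@:1](C)(C(F)(F)F)[O:5][C:9]1=[O:2]`: O4-C1 and C9-O5, with none broken outright. The step drawn here, read from left to right, is a [4+2] cycloaddition of an alpha-oxoketene with a carbonyl compound to a 1,3-dioxin-4-one.

Two molecules stand on the left. The ketene is `CCC[C:10](=[C:9]=[O:2])[C:6](C)=[O:4]`: its central carbon C9 is double-bonded to O2 and to C10. C10 carries a propyl chain and an acetyl group. The carbonyl carbon of that acetyl group is C6, its carbonyl oxygen is O4, and a methyl group completes C6. The other molecule, `C[C:1](=[O:5])C(F)(F)F`, is a ketone: its carbonyl carbon C1 bears a methyl group and a trifluoromethyl group, and its carbonyl oxygen is O5.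

One molecule stands on the right, `CCC[C:10]1=[C:6](C)[O:4][C@:1](C)(C(F)(F)F)[O:5][C:9]1=[O:2]`, and it contains a six-membered ring. The ring runs C1, O4, C6, C10, C9, O5 and back to C1. The new bond O4-C1 joins the acetyl oxygen to the ketone carbon, and the new bond C9-O5 joins the ketene carbon to the ketone oxygen. O4-C6 drops to a single bond. C1-O5 drops to a single bond. C10-C9 drops to a single bond. C6-C10 rises to a double bond, which lies in the ring, with the methyl group and O4 on C6 and the propyl chain and C9 on C10. C9 carries O2 outside the ring, as a carbonyl oxygen, and has O5 as its ring neighbour. C1 has four different groups on it, O4, O5, the methyl group and the trifluoromethyl group, and the product is drawn with one configuration there.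

By reaction energy is meant the difference between the separate, relaxed molecules of the two sides; the geometries come from B3LYP-D3(BJ)/def2-SVP and stay the same at both levels; all energies are electronic energies in the gas phase. This step's reaction energy is -26.3 kcal/mol at B3LYP/def2-SVP and -34.2 kcal/mol at B3LYP-D3(BJ)/def2-SVP; that is a shift of -7.9 kcal/mol. Among the 473 steps counted for this class, shifts run from -7.6 kcal/mol to -4.3 kcal/mol in eight cases of ten, with a median of -6.1 kcal/mol; this step is among those counted and lies under that span. For a further step of this class, take 6.1 kcal/mol off its reaction energy at B3LYP/def2-SVP to estimate the one at B3LYP-D3(BJ)/def2-SVP; 1.8 kcal/mol is the margin, as far as that span reaches from the median; the margin is on the shift between the two levels alone, not on how accurate either level is. For this step the rule yields -26.3 kcal/mol less 6.1 kcal/mol, that is -32.4 kcal/mol; at B3LYP-D3(BJ)/def2-SVP the calculation gives -34.2 kcal/mol, a gap of 1.8 kcal/mol, inside the margin; a step beyond the span's end nearer the median can still lie inside the margin, which is the span's longer side.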